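`COc1cccc([C:1]#[N+:8][O-:2])c1.C[C:5]#[CH:7]>>COc1cccc(-[c:1]2[n:8][o:2][cH:7][c:5]2C)c1`

`O=[N+]([O-])c1cccc([C:1]#[N+:8][O-:2])c1.C[C:5]#[CH:7]>>C[c:5]1[c:1](-c2cccc([N+](=O)[O-])c2)[n:8][o:2][cH:7]1`

The pair shown is made of two reactions of a single class: from left to right as drawn, a 1,3-dipolar cycloaddition of a nitrile oxide to an alkyne each time.

The alkyne `C[C:5]#[CH:7]` stands on the left-hand side of both the 3-methoxyphenyl member and the 3-nitrophenyl member: C5 carries the methyl group, C7 carries a hydrogen, and a triple bond joins the two. The other molecule on that side is in each case an aryl nitrile oxide, with the chain C1, N8, O2: a triple bond joins C1 to N8, N8 has a positive formal charge, and O2 has a negative formal charge. The right-hand side of each reaction is one molecule, an isoxazole, whose five-membered ring consists of C1, N8, O2, C7 and C5. Two bonds form, C1-C5 and O2-C7, and they close this ring. The triple bonds of the left-hand side are gone: C1-N8 and C5-C7 are double bonds in the ring as drawn. The one group that is changed is the aryl group on C1, which is 3-methoxyphenyl in the 3-methoxyphenyl member and 3-nitrophenyl in the 3-nitrophenyl member. On both sides of each reaction this group stands directly on C1, an atom whose bonds change. Within the aryl group, the methoxy or nitro substituent occupies the meta position relative to the ring carbon bonded to C1.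

Neither the kind of energy nor the level changes: each number is an electronic reaction energy at B3LYP-D3(BJ)/def2-SVP; for both members the reaction energy is taken between the separate, relaxed molecules of the two sides, right-hand side less left-hand side; reactants and products keep their gas-phase structures, and the solvent model is applied to these in a single-point calculation; two reaction energies within 1.0 kcal/mol of each other are too close to call; otherwise the more negative one is named as the lower.

In the gas phase, -78.1 kcal/mol is computed as the reaction energy of the 3-methoxyphenyl member, -80.1 kcal/mol as that of the 3-nitrophenyl member: a difference of 2.0 kcal/mol, and the 3-nitrophenyl member lies lower.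

In a conductor-like polarizable continuum model of acetonitrile the reaction energy of the 3-methoxyphenyl member is -76.3 kcal/mol and that of the 3-nitrophenyl member -77.7 kcal/mol; the difference comes to 1.4 kcal/mol, and the lower value belongs to the 3-nitrophenyl member.

The 3-nitrophenyl member's reaction energy less the 3-methoxyphenyl member's equals the energy of an exchange on paper, in which the 3-nitrophenyl member's reaction runs forwards and the 3-methoxyphenyl member's backwards.

Putting the conductor-like model of acetonitrile in place of the gas phase shifts the 3-methoxyphenyl member's reaction energy by +1.8 kcal/mol and the 3-nitrophenyl member's by +2.4 kcal/mol; that takes the difference from -2.0 kcal/mol to -1.4 kcal/mol: a change of 0.6 kcal/mol.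

For this class the count runs over 101 pairs, which draw on 82 reactions: a reaction energy shifts by 2.1 kcal/mol in the median, a difference by 0.4 kcal/mol (sizes only); eight in ten differences change by 0.9 kcal/mol at most; ranking is possible in the gas phase for 61 pairs: in the conductor-like model of acetonitrile the ranking comes out the same in 55, opposite in none, too close to call in 6; this pair is part of that count.

Given a further pair from this class, carry the difference in the gas phase over unchanged; eight times out of ten the difference in the conductor-like model of acetonitrile lies within 0.9 kcal/mol of that; the lower member stays the lower in 55 of 61 pairs that can be ranked; one reaction energy alone shifts by 2.1 kcal/mol in the median, at least double the 0.4 kcal/mol of a difference; agreement between the two settings is counted; the accuracy of the continuum model is a separate matter.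

Held against that rule, this pair's difference changes by 0.6 kcal/mol, within the rule's 0.9 kcal/mol; and the 3-nitrophenyl member keeps the lower reaction energy from the gas phase to the conductor-like model of acetonitrile.

How often such an estimate holds was counted on some computed cases of the class; for further cases it may hold less often.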